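`Fc1cc(F)cc(/[CH:5]=[CH:6]/[CH2:8][N:9]=[N+:4]=[N-:1])c1`

N1-C5 forms in the reaction `Fc1cc(F)cc(/[CH:5]=[CH:6]/[CH2:8][N:9]=[N+:4]=[N-:1])c1>>Fc1cc(F)cc([C@@H:5]([N:1]=[N+:4]=[N-:9])[CH:6]=[CH2:8])c1`. N9-C8 breaks. The step drawn here, read from left to right, is a [3,3]-sigmatropic shift of an allylic azide (Winstein rearrangement). The reactant is an open-chain organic azide. Its three-carbon chain starts at C5, which bears one hydrogen and a phenyl ring with two fluorine atoms, both meta to C5. The chain continues through C6, which bears one hydrogen, and ends at the methylene carbon C8. C6-C5 is the double bond of the reactant, drawn trans, and C8 carries the azide group through N9. That group is the chain N9, N4, N1, with a formal positive charge on N4 and a formal negative charge on the terminal atom N1. In the same step C6-C5 drops to a single bond and C8-C6 rises to a double bond. In the product, C5 is a stereocentre bearing the fluorinated ring, one hydrogen, C6 and N1, C8 is a terminal methylene end, and the formal negative charge stands on N9, now the terminal atom. In this class one molecule passes through the saddle point; level, geometries and harmonic frequencies: B3LYP-D3(BJ)/def2-SVP, gas phase; both barriers count from the reactant at its lowest located minimum. A barrier with zero-point energy is the electronic barrier plus the change in the energy that vibrations retain at absolute zero. -1.4 kcal/mol: that is the correction of this step, whose barrier is 25.8 kcal/mol in electronic energy and 24.4 kcal/mol with zero-point energy. 71 steps of the class are counted: their median correction is -1.4 kcal/mol, and four of five run from -1.6 kcal/mol to -1.1 kcal/mol; this step's correction lies inside that range. On a further step of the class take 1.4 kcal/mol off the electronic barrier and keep a margin of 0.3 kcal/mol: that held in at least four of five counted steps. Here: 25.8 kcal/mol less 1.4 kcal/mol leaves 24.4 kcal/mol, against 24.4 kcal/mol computed: 0.0 kcal/mol apart, inside the margin.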